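In the reaction `COC(=O)[N-:8]/[N+:4](C)=[N:7]/C.CS[C:9]#[CH:2]>>COC(=O)[N:8]1[N:4](C)[N:7](C)[C:9](SC)=[CH:2]1`, the ester group sits on N8, which carries the formal negative charge; N4 bears a methyl group and the formal positive charge, and N7 bears the other methyl group. On the alkyne, C9 carries the methylthio group and C2 carries a hydrogen. As drawn, from left to right, this step is a 1,3-dipolar cycloaddition of an azimine to an alkyne. N7-C9 and N8-C2 are the new bonds. The product `COC(=O)N1C=C(SC)N(C)N1C` has a five-membered ring.

A forecast made from the structures alone is the place to start. The forecaster reasoned that the ester group would temper the anionic end of the dipole at N8. The forecaster reasoned that the dipole should remain reactive, because the onium centre at N4 would have little to stabilise it. The methylthio group was expected to polarise the alkyne and leave C2 as the exposed end for attack by N8. The forecaster judged the orbital match good in both directions. For the overall energy, the forecaster reasoned that two new nitrogen-carbon sigma bonds would be made at the expense of one alkyne pi bond and a weak nitrogen-nitrogen pi interaction. The forecaster argued that the charge-separated azimine would be consumed and that the product ring would keep a carbon-carbon double bond. On this tally the step should release energy.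

In what follows, energies are given in electronic energy at ωB97M-V/def2-TZVP//B3LYP-D3(BJ)/def2-SVP in the gas phase, unless something else is named, and a barrier is counted from the separated molecules. The calculation gives a barrier of 9.5 kcal/mol in electronic energy above the separated molecules at ωB97M-V/def2-TZVP//B3LYP-D3(BJ)/def2-SVP in the gas phase. The blind forecast of 13.0 kcal/mol for the barrier in electronic energy above the separated molecules at ωB97M-V/def2-TZVP//B3LYP-D3(BJ)/def2-SVP in the gas phase was 3.5 kcal/mol too high.

Each further kind of energy places the same saddle point anew. Including the vibrational ground state leaves a barrier of 10.5 kcal/mol in electronic energy with zero-point energy above the separated molecules at ωB97M-V/def2-TZVP//B3LYP-D3(BJ)/def2-SVP in the gas phase. Next comes a barrier of 10.0 kcal/mol in enthalpy above the separated molecules at ωB97M-V/def2-TZVP//B3LYP-D3(BJ)/def2-SVP in the gas phase. The harmonic treatment of the vibrations yields a barrier of 23.5 kcal/mol in free energy (harmonic, 1 atm) above the separated molecules at ωB97M-V/def2-TZVP//B3LYP-D3(BJ)/def2-SVP in the gas phase. Treating the low modes separately brings a barrier of 24.0 kcal/mol in free energy (low modes after Grimme, 1 atm) above the separated molecules at ωB97M-V/def2-TZVP//B3LYP-D3(BJ)/def2-SVP in the gas phase. A standard state names the reference of a free energy: for dissolved species that reference is a concentration of unit molarity, whereas a gas is referred to a fixed pressure. On the molar footing the harmonic route arrives at a barrier of 21.6 kcal/mol in free energy (harmonic, 1 M) above the separated molecules at ωB97M-V/def2-TZVP//B3LYP-D3(BJ)/def2-SVP in the gas phase. The low-mode route on that footing reaches a barrier of 22.1 kcal/mol in free energy (low modes after Grimme, 1 M) above the separated molecules at ωB97M-V/def2-TZVP//B3LYP-D3(BJ)/def2-SVP in the gas phase.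

The count can also start from the complex that the two partners form, the minimum at the reactant end of the path. From that zero the saddle point stands at a barrier of 18.1 kcal/mol in electronic energy above the complex of the two partners at ωB97M-V/def2-TZVP//B3LYP-D3(BJ)/def2-SVP in the gas phase. The same zero yields a barrier of 20.8 kcal/mol in free energy (harmonic, 1 M) above the complex of the two partners at ωB97M-V/def2-TZVP//B3LYP-D3(BJ)/def2-SVP in the gas phase.

The path then leads to the ring. The step closes with a reaction energy of -47.9 kcal/mol in electronic energy between the minima at the two ends of the path at ωB97M-V/def2-TZVP//B3LYP-D3(BJ)/def2-SVP in the gas phase. The two sides show a reaction energy of -64.6 kcal/mol in electronic energy between the separate, relaxed molecules of the two sides at ωB97M-V/def2-TZVP//B3LYP-D3(BJ)/def2-SVP in the gas phase. The blind forecast of -52.0 kcal/mol for the reaction energy in electronic energy between the separate, relaxed molecules of the two sides at ωB97M-V/def2-TZVP//B3LYP-D3(BJ)/def2-SVP in the gas phase was 12.6 kcal/mol too high.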